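`C=C/[CH:1]=[CH:9]\[CH:6]=[CH:3]/[CH2:2]c1ccc(F)cc1>>C=C[CH2:1]/[CH:9]=[CH:6]\[CH:3]=[CH:2]\c1ccc(F)cc1`

`C=C/[CH:1]=[CH:9]\[CH:6]=[CH:3]/[CH2:2]C(N)=O>>C=C[CH2:1]/[CH:9]=[CH:6]\[CH:3]=[CH:2]\C(N)=O`

Read from left to right, both reactions drawn here are of one class: each is a [1,5]-sigmatropic hydrogen shift.

Common to the 4-fluorophenyl member and the carbamoyl member is an open chain of seven carbon atoms. A vinyl group stands on C1, the double bonds C1-C9 and C3-C6 are joined by the single bond C6-C9, and the saturated carbon C2, bonded to C3, closes the chain with two hydrogens, one of them H2. Each reactant is a conjugated triene with a substituent on its saturated end. In both reactions the H2-C2 bond breaks and the H2-C1 bond forms in the same step, which carries H2 from one end of the stretch C2, C3, C6, C9, C1 to the other. Along this stretch, C2-C3 and C6-C9 each rise to a double bond, while C3-C6 and C1-C9 each drop to a single bond. One group differs. In the 4-fluorophenyl member, C2 bears a benzene ring through a ring carbon, with fluorine on the ring position opposite that bond. In the carbamoyl member, C2 bears a carbonyl carbon that also holds an amino group. Either group stands directly on C2, an atom of the reacting stretch that loses its bond to H2. Each product has C1 as a methylene carbon between the vinyl group and the conjugated diene C6-C9 and C2-C3, with the group on the diene end C2.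

At 1.0 kcal/mol or less a gap counts as too close to call; the zero of both barriers is the reactant at its lowest located minimum; every barrier below is computed at B3LYP-D3(BJ)/def2-SVP in the gas phase; one set of geometries, from B3LYP-D3(BJ)/def2-SVP, serves both kinds of energy, and the harmonic frequencies come from there too; the zero-point-corrected energy is the electronic energy plus the zero-point energy of the harmonic vibrations. In electronic energy the barrier is 35.9 kcal/mol for the 4-fluorophenyl member and 37.6 kcal/mol for the carbamoyl member: the two lie 1.7 kcal/mol apart, and the 4-fluorophenyl member has the lower barrier. For the 4-fluorophenyl member the barrier in the zero-point-corrected energy is 32.5 kcal/mol, for the carbamoyl member it is 34.2 kcal/mol: the 4-fluorophenyl member has the lower barrier, by 1.7 kcal/mol. The 4-fluorophenyl member's barrier moves by -3.4 kcal/mol from electronic energy to the zero-point-corrected energy, the carbamoyl member's by -3.4 kcal/mol; the gap, the carbamoyl member's barrier less the 4-fluorophenyl member's, stays at +1.7 kcal/mol: unchanged to the tenth. Taking the counted pairs of the class together, 146 pairs of 105 reactions, the sizes of the moves have these medians: 3.0 kcal/mol for a barrier, 0.1 kcal/mol for a gap; for eight of ten gaps the move is 0.2 kcal/mol or less; of the 58 pairs whose gap is called in electronic energy, the order in the zero-point-corrected energy is the same in 56, the reverse in none and too close to call in 2; this pair is one of those counted. With a further pair of the class in view, the gap in the zero-point-corrected energy is estimated as the gap in electronic energy, plus or minus 0.2 kcal/mol in eight cases of ten; against a gap's 0.1 kcal/mol, a barrier's own median move is 3.0 kcal/mol: twice as much or more; how true the harmonic treatment is lies outside these numbers. For this pair the gap's move is 0.0 kcal/mol: within the 0.2 kcal/mol that covers eight cases of ten; the order of the two holds, with the 4-fluorophenyl member the lower in electronic energy as in the zero-point-corrected energy.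

How often such an estimate holds was counted on some computed cases of the class; for further cases it may hold less often.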